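Stand with me at the reactant end of the path, where the drawing shows you two molecules. One is the azide `COC(=O)N=[N+]=[N-]`, the other the alkyne `CC#Cc1cccnc1`. Here is the step as drawn, with the reacting atoms labelled: `COC(=O)[N:2]=[N+:4]=[N-:5].C[C:9]#[C:1]c1cccnc1>>COC(=O)[n:2]1[n:4][n:5][c:1](-c2cccnc2)[c:9]1C`. The step drawn here, read from left to right, is a 1,3-dipolar cycloaddition of an azide to an alkyne.

Now read the labels with me. Take the azide: you have a chain of three nitrogens, in which N2 carries the ester group and is bonded to N4, and N4 is bonded to the terminal N5. Take the alkyne: C9 carries the methyl group, C1 carries the pyridine ring, and a triple bond joins C9 to C1.

Next, compare the right-hand side of the reaction. N2-C9 forms and N5-C1 forms, so two bonds form, one at each end of the azide chain, and each of them joins one partner to the other. N2 keeps its ester group, C9 keeps its methyl group and C1 keeps its pyridine ring. The drawn product holds a new ring of five atoms, and the pyridine ring is a substituent on it. Keep your eye on the four atoms N2, N5, C1 and C9, and let the rest of the drawing stand.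

Two conventions go on the board now. Here the level is B3LYP-D3(BJ)/def2-SVP in the gas phase, energies are told in electronic energy and a barrier is measured from the complex of the two partners, save where something else is named. Also, the bond orders are of Wiberg's kind, in the IAO basis and the charges are IAO charges.

You have the atoms, so let us walk along the path from this end. How far apart do N2 and C9 stand at our opening stop, and N5 and C1? The point at 25% of the stretch of the path in which the bonds change has an electronic energy at B3LYP-D3(BJ)/def2-SVP in the gas phase of 23.6 kcal/mol above the complex of the two partners, with 2.30 Å for N2-C9 (bond order 0.19), 2.26 Å for N5-C1 (0.23).

Where does the transition state lie? The transition state lies at 31% of the stretch of the path in which the bonds change. And how far have the bond changes come there? Judged by how far the bond changes have come at the transition state, 22% on average (under 40% early, over 60% late), the transition state is early; the per cent of the stretch says where it lies on the way, which is another measure. On the whole route, the path runs in one stage.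

How high is the barrier, then? The calculation gives a barrier of 23.9 kcal/mol above the complex of the two partners, in electronic energy at B3LYP-D3(BJ)/def2-SVP in the gas phase. Beside it stands a barrier of 27.5 kcal/mol above the complex of the two partners, in electronic energy at ωB97M-V/def2-TZVP//B3LYP-D3(BJ)/def2-SVP in the gas phase.

What has become of N2-C9 and N5-C1 further along the stretch? The point at 99% of the stretch of the path in which the bonds change has an electronic energy at B3LYP-D3(BJ)/def2-SVP in the gas phase of 32.5 kcal/mol below the complex of the two partners, with 1.50 Å for N2-C9 (bond order 1.10), 1.41 Å for N5-C1 (1.20). Note that at 99% of that stretch the path is not yet at its end: the energy there lies 24.7 kcal/mol above the minimum at the product end of the path. For the whole step the calculation finds a -57.2 kcal/mol reaction energy between the minima at the two ends of the path, in electronic energy at B3LYP-D3(BJ)/def2-SVP in the gas phase.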